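Student: How far does the barrier of this step depend on the kind of calculation, and what do I allow for on the next step like it?

Tutor: Read the groups at the reacting atoms straight off the drawing: `Fc1ccccc1/[CH:4]=[S+:3]/[O-:5].FC(F)(F)[C:2]#[CH:1]>>Fc1ccccc1[C@H:4]1[S:3][O:5][CH:1]=[C:2]1C(F)(F)F`. As drawn, from left to right, this step is a 1,3-dipolar cycloaddition of a sulfine (a thiocarbonyl oxide) to an alkyne. In the sulfine, C4 bears one hydrogen and a phenyl ring, and that ring has a fluorine on the carbon adjacent to the point of attachment. C4 is doubly bonded to S3. S3 carries a formal positive charge and has no substituent beyond C4 and O5. O5 is singly bonded to S3 and carries a formal negative charge. In the alkyne, a triple bond joins C2 and C1. C1 is the terminal carbon and bears a hydrogen, and C2 bears the trifluoromethyl group. Two bonds form. C4-C2 joins the carbon of the sulfine to the alkyne carbon with the trifluoromethyl group, and O5-C1 joins the oxygen to the alkyne carbon with the hydrogen. C4-S3 drops to a single bond, and C2-C1 drops to a double bond. Oxygen and sulfur are drawn with a single bond between them on both sides of the arrow. At the saddle point the reacting atoms form a ring of five atoms. The product holds a new five-membered ring with sulfur and oxygen side by side and a carbon-carbon double bond. The formal charges are gone, and C4 is now a stereocentre, drawn as one configuration. On geometries from B3LYP-D3(BJ)/def2-SVP throughout: electronic energies in the gas phase, with barriers from the separated molecules. -8.1 kcal/mol: by so much this step's barrier moves from B3LYP/def2-SVP, 13.0 kcal/mol, to B3LYP-D3(BJ)/def2-SVP, 4.9 kcal/mol. Of its class 511 steps are computed alike: for them that move has a median of -8.9 kcal/mol, and eight of ten lie between -10.6 kcal/mol and -6.8 kcal/mol: this step lies inside that span. Add the class's median to a barrier at B3LYP/def2-SVP: in eight of ten or more of these steps the sum lay within 2.1 kcal/mol of the barrier at B3LYP-D3(BJ)/def2-SVP; on a next step of the class allow for as much. On this step itself 13.0 kcal/mol with the median added gives 4.1 kcal/mol, 0.8 kcal/mol from the 4.9 kcal/mol at B3LYP-D3(BJ)/def2-SVP: within that allowance. The def2-SVP basis is too small for the bonds of oxidised sulfur. This step's barrier is better taken from ωB97M-V/def2-TZVP, which on the same geometries gives 15.2 kcal/mol.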